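`[RhH:3]<-1(<-[C-]#[O+])(<-[CH:2](c2noc(n2)C2=CCCNC2)=[CH2:1]1)(<-[P](C(C)C)(C(C)C)C(C)C)<-[C-]#[O+]`

A: The oxadiazole ring and the nitrogen-bearing ring joined to it stay the same on both sides of this step, as does every ligand on Rh3 apart from the alkene and the hydride: `[RhH:3]<-1(<-[C-]#[O+])(<-[CH:2](c2noc(n2)C2=CCCNC2)=[CH2:1]1)(<-[P](C(C)C)(C(C)C)C(C)C)<-[C-]#[O+]>>[Rh:3]([C@@H:2](c1noc(C2CNCCC=2)n1)[CH3:1])(<-[C-]#[O+])(<-[P](C(C)C)(C(C)C)C(C)C)<-[C-]#[O+]`.

B: The change drawn is an insertion of an alkene into a rhodium-hydrogen bond that gives the branched alkyl.

A: Read the metal first. The ligands of Rh3 at the start include triisopropylphosphine and two carbon monoxide ligands. The alkene carbons C1 and C2 sit side-on, and H3 is bonded directly to the metal. OrbMol v2 (a neural network potential) provided both geometries and energies.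

B: As drawn, C1-H3 forms, and Rh3-H3 and Rh3-C1 break. The alkene starts turned across the bond from Rh3 to H3 and must line up on the way.

A: One arrangement of the ligands was computed. This is a single step of the cycle, from a complex taken as formed.

B: The forecaster saw the kind of step, the drawing and a short note on the start, and no number. It read a saturated rhodium hydride and reckoned that turning the alkene would cost back-donation from a metal already drained by its carbon monoxide ligands. It judged that the electron-poor oxadiazole held the alkene firmly at the start, which raised the barrier a little, yet polarised it so that C1 readily took the hydride while the metal went to C2, and this offset much of the penalty. It weighed the phosphine, which gained some relief from reduced crowding at the metal but pressed on the secondary carbon C2, and it took hydride migration to a bound alkene as intrinsically easy, which pointed to a moderate barrier. It pictured the product as an unsaturated square-planar alkyl, perhaps with a weak agostic contact, trading alkene back-bonding for a metal-carbon bond helped by the ring and a new carbon-hydrogen bond, and it called the step slightly downhill. For a step that even, it drew the saddle point as agostic-like, with H3 still close to Rh3 and C1-H3 still long.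

A: Now the calculation. OrbMol v2 approximates ωB97M-V/def2-TZVPD; a small network taught at that level on similar steps corrected its electronic energies.

B: The energies come next, all on a single scale. Gas-phase electronic energy is meant, measured from the first minimum.

A: The path climbs to a saddle point 8.0 kcal/mol above the start. The path was followed from a single initial conformer.

B: On the barrier the forecaster named 11.0 kcal/mol, which is 3.0 kcal/mol too high. The end lies 12.9 kcal/mol below the start. For end minus start the forecast came to -2.0 kcal/mol, 10.9 kcal/mol too high. The product then faces a return barrier of 20.9 kcal/mol.

A: Turn to the atoms around H3. Rh3-H3 goes from 1.56 Å in the reactant form to 1.62 Å in the transition state. The forecast of 1.67 Å for Rh3-H3 in the transition structure lay 0.05 Å too long. C1-H3 is 1.64 Å at the saddle point and 1.09 Å in the product form. On C1-H3 at the transition state the forecaster said 1.60 Å, which is 0.04 Å too short.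

B: Rh3-C1 is 2.27 Å in the transition structure, and Rh3-C2 is 2.18 Å in the transition state. C2-C1 passes from 1.39 Å through 1.42 Å in the transition structure to 1.53 Å.

A: At the transition state the angle C2-Rh3-H3 comes to 79°, and the angle Rh3-H3-C1 measures 89° at the transition state.

B: Zero-point energy is left out of the electronic energies, while a hydrogen moves in this step.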